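In the reactant `N/[C:1]([O:8][CH:4]=O)=[CH:5]\O`, C1 carries an amino group, the oxygen O8 and a double bond to C5. C5 in turn bears a hydroxyl group and a hydrogen. O8 links C1 to the formyl carbon C4, which holds its own carbonyl oxygen and a hydrogen. In the product `N[C:1](=[O:8])[C@H:5](O)[CH:4]=O`, the formyl group sits on C5, and C1 has become the carbon of a primary amide.

Reading one structure against the other gives the changes in bonding. C4-C5 forms and C4-O8 breaks, so the formyl group passes from oxygen to carbon. C1-O8 rises to a double bond, and C1-C5 drops to a single bond. The four atoms involved, C1, O8, C4 and C5, are the reacting atoms, and at the saddle point they form a ring of four atoms. C5 ends with four different substituents and is a stereocentre in the product as drawn.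

The saddle point and the minima on both sides of it were optimised at B3LYP-D3(BJ)/def2-SVP in the gas phase. Every other level treated below is a single point on those geometries. Two questions are open for this formyl shift. How high is the barrier at the level of the geometries? And what does each of the other two levels give for the same saddle point?

A convention is needed at this stage: barriers are counted from the minimum at the reactant end of the path; unless something else is named they are given in electronic energy, in the gas phase, at B3LYP-D3(BJ)/def2-SVP.

For the migration of C4 from O8 to C5, the geometry's own level yields a barrier in electronic energy above the minimum at the reactant end of the path at B3LYP-D3(BJ)/def2-SVP in the gas phase that comes to 35.1 kcal/mol. With the dispersion correction left out of the name, the single points return a barrier in electronic energy above the minimum at the reactant end of the path at B3LYP/def2-SVP//B3LYP-D3(BJ)/def2-SVP in the gas phase that comes to 35.6 kcal/mol. The third level, with another functional and another basis set, has a barrier in electronic energy above the minimum at the reactant end of the path at ωB97M-V/def2-TZVP//B3LYP-D3(BJ)/def2-SVP in the gas phase that comes to 35.4 kcal/mol.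

The reaction energies are taken in the same order of levels. From reactant minimum to product minimum the optimisation level finds a reaction energy of -22.6 kcal/mol in electronic energy between the minima at the two ends of the path at B3LYP-D3(BJ)/def2-SVP in the gas phase. Next comes a reaction energy of -22.0 kcal/mol in electronic energy between the minima at the two ends of the path at B3LYP/def2-SVP//B3LYP-D3(BJ)/def2-SVP in the gas phase. The last of the three levels provides a reaction energy of -23.5 kcal/mol in electronic energy between the minima at the two ends of the path at ωB97M-V/def2-TZVP//B3LYP-D3(BJ)/def2-SVP in the gas phase.

There remain the shifts of the barrier against the geometry's own level. For the formyl transfer studied, going from B3LYP-D3(BJ)/def2-SVP to B3LYP/def2-SVP//B3LYP-D3(BJ)/def2-SVP, in electronic energy in the gas phase, moves the barrier, counted from the minimum at the reactant end of the path, by 0.5 kcal/mol, which counts as about the same. Likewise, going from B3LYP-D3(BJ)/def2-SVP to ωB97M-V/def2-TZVP//B3LYP-D3(BJ)/def2-SVP, in electronic energy in the gas phase, moves the barrier, counted from the minimum at the reactant end of the path, by 0.3 kcal/mol, which counts as about the same.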